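`O=c1o[cH:2][cH:4][cH:1][cH:5]1.C1CC1[CH:6]=[CH2:9]>>O=C1O[C@@H:2]2[CH:4]=[CH:1][C@H:5]1[C@@H:6](C1CC1)[CH2:9]2`

`O=c1o[cH:2][cH:4][cH:1][cH:5]1.CC(=O)N(C)[CH:6]=[CH2:9]>>CC(=O)N(C)[C@@H:6]1[C@H:5]2C(=O)O[C@H:2]([CH:4]=[CH:1]2)[CH2:9]1`

One class holds both reactions shown: taken from left to right as drawn, either one is a Diels-Alder reaction of a 2-pyrone with an alkene.

In the cyclopropyl member and in the acetyl(methyl)amino member alike, the left-hand side holds the same pyrone, a six-membered ring of the ring oxygen, the carbonyl carbon and the four carbons C2, C4, C1 and C5, beside an alkene with its double bond between C6 and C9. The right-hand side of each holds a single bridged bicyclic molecule. It has two bonds that the left-hand side lacks, C5-C6 and C2-C9, and these close a new six-membered carbon ring of C2, C4, C1, C5, C6 and C9. In that ring, C1-C4 rises to a double bond, whereas C5-C1, C4-C2 and C6-C9 each drop to a single bond. The ring oxygen and the carbonyl carbon form a two-atom bridge between C2 and C5. The one group that is changed sits on C6, an atom whose bonds change, on both sides. In the cyclopropyl member it is a three-membered carbon ring joined to C6 through one of its carbons. In the acetyl(methyl)amino member it is a nitrogen joined directly to C6 and carrying a methyl and an acetyl group. On the right-hand side, C6 is bonded to C5 and C9, so the group stands next to both of these atoms.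

The four numbers rest on the structures optimised at B3LYP-D3(BJ)/def2-SVP, on which the harmonic frequencies are computed at the same level; either member's reaction energy is a difference between the separate, relaxed molecules of the two sides: right-hand side less left-hand side; the level B3LYP-D3(BJ)/def2-SVP and the gas phase are common to the four reaction energies; reaction energies are ranked with their signs, the more negative being the lower, and not ranked at 1.0 kcal/mol or less apart; zero-point correction means adding, for each molecule, the energy that its harmonic vibrations keep at absolute zero.

Taken in electronic energy, the reaction energy is -25.6 kcal/mol in the cyclopropyl member's case and -18.8 kcal/mol in the acetyl(methyl)amino member's; the difference comes to 6.8 kcal/mol, and the lower value belongs to the cyclopropyl member.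

In the zero-point-corrected energy the reaction energy of the cyclopropyl member is -20.8 kcal/mol and that of the acetyl(methyl)amino member -14.4 kcal/mol: a difference of 6.4 kcal/mol, and the cyclopropyl member lies lower.

On paper, the acetyl(methyl)amino member's reaction forwards and the cyclopropyl member's backwards add up to an exchange, whose energy is the acetyl(methyl)amino member's reaction energy less the cyclopropyl member's.

The step from electronic energy to the zero-point-corrected energy changes the reaction energy of the cyclopropyl member by +4.8 kcal/mol and that of the acetyl(methyl)amino member by +4.4 kcal/mol; with its sign, the difference is +6.8 kcal/mol before and +6.4 kcal/mol after the change, 0.4 kcal/mol apart.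

From 125 reactions of this class 178 pairs were formed and counted: 0.1 kcal/mol is the median size of a difference's change, 4.7 kcal/mol that of a reaction energy's shift; in eight pairs out of ten the change is 0.3 kcal/mol or less; 124 pairs can be ranked in electronic energy, and in the zero-point-corrected energy the ranking is unchanged in 115, reversed in none and lost, as too close, in 9; that count includes this pair.

In the case of one more pair from this class, the difference in electronic energy is kept as the estimate in the zero-point-corrected energy, with 0.3 kcal/mol either way covering eight cases out of ten; of the 124 ranked pairs the ranking survives in 115; for a single reaction energy the median shift is 4.7 kcal/mol, two times the difference's 0.1 kcal/mol or more; whether the harmonic treatment is right in itself, these counts do not say.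

Held against that rule, this pair's difference changes by 0.4 kcal/mol, outside the rule's 0.3 kcal/mol; the cyclopropyl member stays the lower member, in electronic energy and in the zero-point-corrected energy.

How often such an estimate holds was counted on some computed cases of the class; for further cases it may hold less often.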